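`Cl[C:4]#[N+:9][O-:6].CC(C)N(C)[C:8]#[N:2]`

Two bonds have to be made, C4-N2 and O6-C8, and the step as drawn is `Cl[C:4]#[N+:9][O-:6].CC(C)N(C)[C:8]#[N:2]>>CC(C)N(C)[c:8]1[o:6][n:9][c:4](Cl)[n:2]1`.

The step drawn here, read from left to right, is a 1,3-dipolar cycloaddition of a nitrile oxide to a nitrile.

Take nothing on trust and read the drawing atom by atom. In `Cl[C:4]#[N+:9][O-:6]` the chain runs from the chlorine through C4 to N9 and on to O6. C4 and N9 are joined by a triple bond, N9 carries the formal plus charge and O6 the formal minus charge. In `CC(C)N(C)[C:8]#[N:2]` the triple bond runs between C8 and N2, and C8 also holds an amino nitrogen that bears a methyl group and an isopropyl group. The drawn product `CC(C)N(C)[c:8]1[o:6][n:9][c:4](Cl)[n:2]1` has a ring of five atoms, read round as O6, N9, C4, N2, C8. The chlorine stays on C4 and the amino nitrogen stays on C8. N2 is bonded to C8 alone on the left, and to C8 and C4 on the right. O6 is bonded to N9 alone on the left, and to N9 and C8 on the right. C4-N9 and N2-C8 are triple bonds on the left and ring bonds on the right.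

What the energy does along the way, and in what sequence these atoms move, is open. Terms before any claim: unless something else is named, an energy here is an electronic energy at B3LYP-D3(BJ)/def2-SVP in the gas phase, and a barrier is counted from the complex of the two partners. Bond orders are Wiberg bond orders in the IAO basis and charges are IAO charges.

Where does the transition state lie? The transition state lies at 21% of the stretch of the path in which the bonds change. And how far apart are C4 and N2 there, and O6 and C8? 21% into the stretch of the path in which the bonds change, the electronic energy at B3LYP-D3(BJ)/def2-SVP in the gas phase stands at 12.8 kcal/mol above the complex of the two partners; C4-N2 is 2.04 Å long (bond order 0.29), O6-C8 is 2.51 Å long (0.14).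

How high is the climb? The calculation gives a 12.8 kcal/mol barrier in electronic energy above the complex of the two partners at B3LYP-D3(BJ)/def2-SVP in the gas phase. Beside it stands a 15.5 kcal/mol barrier in electronic energy above the complex of the two partners at ωB97M-V/def2-TZVP//B3LYP-D3(BJ)/def2-SVP in the gas phase.

How far have the bond changes come at that saddle point? Judged by how far the bond changes have come at the transition state, 17% on average (under 40% early, over 60% late), the transition state is early; the per cent of the stretch says where it lies on the way, which is another measure.

Do C4-N2 and O6-C8 change together, or one after the other? Along the path C4-N2 changes before O6-C8. And where is each of them half changed? C4-N2 is half changed at 38% of the stretch of the path in which the bonds change, and O6-C8 is half changed at 66% of that stretch. The path runs in one stage.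

N9 stands between C4 and O6, the two atoms of the dipole that take on new partners. How far apart do O6 and C8 stand further along, and C4 and N2? 74% into the stretch of the path in which the bonds change, the electronic energy at B3LYP-D3(BJ)/def2-SVP in the gas phase stands at 25.5 kcal/mol below the complex of the two partners; C4-N2 is 1.41 Å long (bond order 1.10), O6-C8 is 1.86 Å long (0.66). The point at 74% of that stretch is not the path's end: its energy stands 39.4 kcal/mol above the minimum at the product end of the path. Next comes a reaction energy in electronic energy between the minima at the two ends of the path at B3LYP-D3(BJ)/def2-SVP in the gas phase that comes to -64.9 kcal/mol.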